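Question: which bonds does the step `O=C(C(F)(F)F)[C:4]1=[CH:2][CH:12]=[CH:11][CH2:6][CH2:9]1.[CH2:10]=[CH2:3]>>O=C(C(F)(F)F)[c:4]1[cH:2][cH:12][cH:11][cH:6][cH:9]1.[CH3:10][CH3:3]` make and break, and between which atoms?

On the left, `O=C([C:4]1=[CH:2][CH:12]=[CH:11][CH2:6][CH2:9]1)C(F)(F)F` carries a carbonyl group on the ring atom C4, and the carbon of that carbonyl group also bears a trifluoromethyl group. C4 stands next to the reacting atom C9. The second reacting atom of this ring, C6, is a methylene carbon like C9 and bears no substituent; H6 is one of its two hydrogens, and H9 is one of the two on C9. The partner `[CH2:10]=[CH2:3]` is ethene, whose methylene ends C10 and C3 are the atoms that receive the hydrogens. On the right stand `O=C(c1ccccc1)C(F)(F)F`, phenyl trifluoromethyl ketone, and `CC`, ethane. As drawn, from left to right, this step is a transfer of two hydrogens from a dihydroarene to an alkene, drawn as one step.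

C10 takes H6 from C6, and C3 takes H9 from C9: H6-C10 and H9-C3 are new on the product side, while H6-C6 and C9-H9 are gone. C10-C3 drops to a single bond, and C10 and C3 are methyl carbons on the right. C6-C9, C6-C11, C9-C4 and C2-C12, drawn single on the left, gain double-bond character in the benzene ring. C4-C2 and C12-C11, drawn double on the left, are bonds of that same benzene ring.

Throughout this class two molecules become two others; the two reaction energies told here are taken between the separate, relaxed molecules of the two sides, as the product side's energy less the reactant side's; the geometries, the harmonic frequencies and the energies all come from one level, B3LYP-D3(BJ)/def2-SVP in the gas phase; each species counts as an ideal gas at 1 atm, 298.15 K. This step's reaction energy: -40.1 kcal/mol in electronic energy, -38.8 kcal/mol in free energy; the correction is +1.3 kcal/mol. By itself the entropy term is +0.4 kcal/mol: no molecule is gained or lost, so little free motion is traded for vibration or back; beside the entropy term stands +0.9 kcal/mol of zero-point energy and thermal enthalpy. Leaving the class aside and counting all 2,071 computed steps in which two molecules become two others, none larger than 23 non-hydrogen atoms, the corrections have their median at +1.9 kcal/mol; +0.1 kcal/mol to +3.7 kcal/mol holds four in five; for a similar step of a class not counted here: add 1.9 kcal/mol to its electronic reaction energy; margin 1.8 kcal/mol. A step run backwards has the opposite correction, though, so that estimate holds only for steps like those counted. In this class by itself 42 steps are counted: a median correction of +1.2 kcal/mol, with four in five from +0.2 kcal/mol to +1.7 kcal/mol; this step's own correction lies inside that range. To estimate the reaction energy in free energy of a further step of this class, add 1.2 kcal/mol to its electronic reaction energy and allow 1.0 kcal/mol, as far as that range reaches from the median; the two margins come from how far the corrections scatter; the error of the level itself is in neither. Here the rule by the count of molecules yields -38.2 kcal/mol and the calculation -38.8 kcal/mol: a gap of 0.6 kcal/mol, inside that rule's margin of 1.8 kcal/mol. The class's rule on this step: -40.1 kcal/mol plus 1.2 kcal/mol gives -38.9 kcal/mol, 0.1 kcal/mol from the computed -38.8 kcal/mol, inside the class's margin of 1.0 kcal/mol; here the class's rule comes nearer.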